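`Cl[C:9]([CH:1]=[C:10]=[O:7])=[O:2].[CH:6]#[CH:4]`

Two bonds have to be made, O2-C6 and C10-C4, and the drawing marks none as broken outright. Each of them joins one reactant to the other, so a ring closes. The reaction as drawn is `Cl[C:9]([CH:1]=[C:10]=[O:7])=[O:2].[CH:6]#[CH:4]>>Cl[c:9]1[cH:1][c:10](=[O:7])[cH:4][cH:6][o:2]1`. As drawn, from left to right, this step is a [4+2] cycloaddition of an alpha-oxoketene with an alkyne to a 4H-pyran-4-one.

Take the first reactant atom by atom. C9 carries the chlorine and the doubly bonded O2, and it is joined to C1. C1 bears one hydrogen and is doubly bonded to C10, and C10 is doubly bonded to O7. The second reactant, `[CH:6]#[CH:4]`, supplies C6 and C4, held by a triple bond. The product `[O:7]=[c:10]1[cH:4][cH:6][o:2][c:9](Cl)[cH:1]1` carries a six-membered ring with one oxygen in it. Going round that ring, the atoms run O2, C9, C1, C10, C4, C6 and back to O2. C9 keeps the chlorine, and O7 stays on C10 outside the ring. The drawing also moves double bonds within the chain: C9-C1 rises to a double bond, O2-C9 drops to a single bond, and C1-C10 drops to a single bond; in the alkyne, C4-C6 drops from a triple to a double bond.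

What the drawing leaves open is the path between these structures, and that path needs its conventions: unless something else is named, an energy here is an electronic energy at B3LYP-D3(BJ)/def2-SVP in the gas phase, and a barrier is counted from the complex of the two partners. The bond orders are of Wiberg's kind, in the IAO basis.

Look at the pairs O2 and C6, C10 and C4. 3% into the stretch of the path in which the bonds change, the electronic energy at B3LYP-D3(BJ)/def2-SVP in the gas phase stands at 12.6 kcal/mol above the complex of the two partners; O2-C6 is 2.42 Å long (bond order 0.04), C10-C4 is 2.44 Å long (0.09).

How high is the barrier? Its summit comes out in the calculation as a barrier of 19.9 kcal/mol in electronic energy above the complex of the two partners at B3LYP-D3(BJ)/def2-SVP in the gas phase. Next to it stands a barrier of 26.6 kcal/mol in electronic energy above the complex of the two partners at ωB97M-V/def2-TZVP//B3LYP-D3(BJ)/def2-SVP in the gas phase.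

Where does the transition state lie? The transition state comes at 34% of the stretch of the path in which the bonds change. Judged by how far the bond changes have come at the transition state, 26% on average (under 40% early, over 60% late), the transition state is early; the per cent of the stretch says where it lies on the way, which is another measure.

Do O2-C6 and C10-C4 change together or one after the other? Along the path C10-C4 changes before O2-C6. In numbers, C10-C4 is half changed at 44% of the stretch of the path in which the bonds change, and O2-C6 is half changed at 61% of that stretch.

Which of the two has come further at the transition state? At the transition state, O2-C6 is less advanced than C10-C4.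

Then the same two pairs of atoms again, O2 with C6 and C10 with C4. 98% into the stretch of the path in which the bonds change, the electronic energy at B3LYP-D3(BJ)/def2-SVP in the gas phase stands at 35.8 kcal/mol below the complex of the two partners; O2-C6 is 1.48 Å long (bond order 0.97), C10-C4 is 1.50 Å long (1.02). The point at 98% of that stretch is not the path's end: its energy stands 13.0 kcal/mol above the minimum at the product end of the path. The step comes with a -48.8 kcal/mol reaction energy in electronic energy between the minima at the two ends of the path at B3LYP-D3(BJ)/def2-SVP in the gas phase.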